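Student: In this step, which bonds change, and what margin do I keep on the barrier of a further step of the same sort?

Tutor: Start with the groups in `C=[C:4](N)[CH2:5][C-:9]=[NH2+:3]>>C=[C:4](N)[C:9]([NH2:3])=[CH2:5]`: the reacting atom C4 carries an amino group and a doubly bound methylene end, and next to it stands C5, a methylene group that links C4 to C9. In this step, as in every member of its class, a carbon-carbon bond forms, a carbon-carbon bond breaks, a carbon-carbon single bond becomes a double bond and a carbon-nitrogen double bond becomes a single bond; the members are steps that start from one molecule, all from a public data set and recomputed here. The sorting looks at the changing bonds and at which of them share an atom, at nothing beyond in the molecule; the members hold up to 9 non-hydrogen atoms.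

The reactant is an open chain of four carbon atoms with one nitrogen on C4 and another on C9. C9 carries no hydrogen and has the formal negative charge. N3, joined to C9 by a double bond, holds two hydrogens and has the formal positive charge. In the step, the new bond C4-C9 forms and C4-C5 breaks. C9-N3 drops to a single bond and C9-C5 rises to a double bond. At the saddle point, C4, C5 and C9 form a three-membered ring, with N3 outside it. The product carries no formal charges: it is a diene with C4 and C9 as its two inner carbons, C5 now the methylene end on C9, and N3 an amino group on C9.

One level throughout, B3LYP-D3(BJ)/def2-SVP, gas phase, geometries and harmonic frequencies included; in this class one molecule passes through the saddle point; each barrier is taken from the minimum at the reactant end of the path. A barrier with zero-point energy is the electronic barrier plus the change in the energy that vibrations retain at absolute zero. With zero-point energy the barrier of this step reads 38.7 kcal/mol, in electronic energy 40.8 kcal/mol: they differ by the correction, -2.1 kcal/mol. Four in five of 114 counted steps of the class show a correction from -2.2 kcal/mol to -1.3 kcal/mol, median -1.7 kcal/mol; this step's correction lies inside that range. Taking 1.7 kcal/mol off the electronic barrier of each of these steps gave the one with zero-point energy to within 0.5 kcal/mol in at least four cases in five: the margin to keep. The rule's answer for this step is 39.1 kcal/mol, the calculated barrier 38.7 kcal/mol; they part by 0.4 kcal/mol: inside the margin.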